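`c1n[cH:7]c([NH2:4])o1`

The reactant `N[c:10]1[o:11][cH:5][n:9][cH:7]1` is a five-membered ring that holds one oxygen, O11, and one nitrogen, N9. C5 sits between these two heteroatoms and bears a hydrogen. C7 is bonded to N9 and to C10 and bears a hydrogen as well. C10 carries the exocyclic amino group and is bonded to O11. Five rearrangements of this one molecule are discussed here, and each gives one molecule as its product.

In channel 3, C5-O11 breaks and the ring opens to `[CH:5]#[N+:9][CH:7]=[C:10](N)[O-:11]`, drawn with a negative oxygen and a positive nitrogen. In channel 5 a hydrogen changes its place: C7-H7 breaks and N9-H7 forms, which gives `Nc1[c-:7][nH:9]c[o+]1`. Channel 1 is the counterpart at the other carbon neighbour of N9: C5-H5 breaks and N9-H5 forms, giving `Nc1c[nH:9][c-:5][o+]1`. In channel 2, C5-O11 breaks while C7-C5 forms, so a three-membered ring with an amide group on it results, `N[C:10](=[O:11])[C@H:7]1[CH:5]=N1`. In channel 4, C7-H7 breaks and N4-H7 forms, and the amino group becomes an ammonium group in `[NH3+:4]C1=[C:7]=N[CH-]O1`.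

From the structures alone, the forecaster reasoned that the ranking would turn on whether a carbon-hydrogen bond or a ring carbon-oxygen bond has to be given up. It expected channel 3 to have the smallest barrier, since the negative oxygen should be stabilised by the neighbouring amino group. Channel 2 was expected next, because the forecaster thought that closing a small ring would add to the price of the same cleavage. The forecaster argued that the hydrogen shifts would come above both ring-bond channels. Among the shifts, the forecaster judged that channel 1 should come before channel 5, since its product would have the lone pair on a carbon flanked by two heteroatoms. Channel 4 was expected to have the largest barrier, because the forecaster pictured its product as the least favourable of the five.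

As to conventions, barriers are counted from the reactant as the data set optimised it; unless something else is named they are given in electronic energy, in the gas phase, at ωB97X-D3/def2-TZVP. The energies at ωB97X-D3/def2-TZVP are those of the data set of Grambow, Pattanaik and Green; the set checked for each saddle point that the motion of the imaginary mode fits the bonds that change and reports no path followed down from any of them; bond orders, charges and any energy named at B3LYP-D3(BJ)/def2-SVP are ours, on the data set's geometries. On the ranking of the five: the blind forecast that the barriers would rise in the order channel 3, channel 2, channel 1, channel 5 and channel 4 does not hold: in rising order of the barrier in electronic energy at ωB97X-D3/def2-TZVP in the gas phase (above the reactant as the data set optimised it): channel 3, 40.8 kcal/mol; channel 1, 70.0 kcal/mol; channel 2, 80.9 kcal/mol; channel 5, 91.2 kcal/mol; channel 4, 95.6 kcal/mol.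

The saddle points can now be taken one at a time; the bond orders are of Wiberg's kind, in the IAO basis, at B3LYP-D3(BJ)/def2-SVP on the data set's geometries. For channel 3 the optimised structure has C5-O11 measuring 2.27 Å at the transition state of channel 3, and the transition state of channel 3 is late. This ring opening comes with a reaction energy of 33.9 kcal/mol in electronic energy at ωB97X-D3/def2-TZVP in the gas phase (between the two sides as the data set optimised them) on channel 3.

For channel 5 the calculation finds 1.15 Å for N9-H7 and 1.38 Å for C7-H7 at the transition state of channel 5. There on average the two forming and breaking bonds stand at 59% of their change in bond order, and the transition state of channel 5 is central.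

Channel 1 shows 1.25 Å for N9-H5 and 1.30 Å for C5-H5 at the transition state of channel 1. On its two bonds to hydrogen: C5-H5 and N9-H5 are about equally far along at the transition state of channel 1, with a synchronicity of 0.95 at the transition state of channel 1.

In channel 2 the reacting atoms form a ring of four atoms at the transition state, which has 1.88 Å for C7-C5 and 1.92 Å for C5-O11 at the transition state of channel 2. Regarding these two bonds, at the transition state of channel 2, C7-C5 is less advanced than C5-O11, and the structure has a synchronicity of 0.67 at the transition state of channel 2.

Channel 4 has 1.25 Å for N4-H7 and 1.61 Å for C7-H7 at the transition state of channel 4. Here C7-H7 and N4-H7 are about equally far along at the transition state of channel 4, and on average the two forming and breaking bonds stand at 60% of their change in bond order at the transition state of channel 4.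

The product sides can be set beside one another too, in rising order of the reaction energy in electronic energy at ωB97X-D3/def2-TZVP in the gas phase (between the two sides as the data set optimised them): channel 2, 23.7 kcal/mol; channel 1, 29.1 kcal/mol; channel 3, 33.9 kcal/mol; channel 5, 48.6 kcal/mol; channel 4, 84.8 kcal/mol.

What can be said of the outcome is limited. No winner is named among these channels: the data set holds further channels from this reactant that are not told here. Between two of the channels told, the barrier in electronic energy at ωB97X-D3/def2-TZVP in the gas phase (above the reactant as the data set optimised it) of channel 3 lies 29.2 kcal/mol below that of channel 1.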